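Two new bonds have to be made in `c1cncc([C:8](/[CH:1]=[CH:9]/COC[CH:6]=[CH2:4])=[CH2:5])c1>>c1cncc([C:8]2=[CH:1][C@H:9]3COC[C@H:6]3[CH2:4][CH2:5]2)c1`: C9-C6 and C5-C4. In the same step, C9-C1, C8-C5 and C6-C4 each drop to a single bond, and C1-C8 rises to a double bond. The four carbons C5, C8, C1 and C9 make up the diene, which bears the pyridine ring on C8. C6 and C4 make up the alkene at the other end of a chain that runs from C9 through a methylene group, an oxygen atom and a second methylene group to C6. The step drawn here, read from left to right, is an intramolecular Diels-Alder reaction. The drawn product has a six-membered carbocycle fused to a five-membered ring that contains the oxygen atom. The saddle point on the way there has a cis ring fusion.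

All of this can be read from the structures. The height of the barrier cannot, and the phrase "the barrier" itself leaves matters open. From which point on the energy surface is it counted? What happens to the number when the geometries stay and the level of theory changes? And how far does it move when a continuum solvent enters?

One convention has to come before any figure: what follows is electronic energy at ωB97M-V/def2-TZVP on geometries from B3LYP-D3(BJ)/def2-SVP in the gas phase wherever nothing else is named, with each barrier counted from the reactant at its lowest located minimum. The calculation assigns this saddle point a 24.5 kcal/mol barrier in electronic energy above the reactant at its lowest located minimum at ωB97M-V/def2-TZVP//B3LYP-D3(BJ)/def2-SVP in the gas phase. That figure is one of several for one and the same saddle point. The reactant end of the path is a minimum of its own, and so a separate starting point. The saddle point also has a 22.0 kcal/mol barrier in electronic energy above the minimum at the reactant end of the path at ωB97M-V/def2-TZVP//B3LYP-D3(BJ)/def2-SVP in the gas phase.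

Turning to the level of theory, the geometries stay fixed and only the evaluation of the energy changes. On the geometries optimised at B3LYP-D3(BJ)/def2-SVP, the saddle point's and those of the minima on both sides, the barrier in electronic energy above the reactant at its lowest located minimum in the gas phase comes to 18.9 kcal/mol at B3LYP-D3(BJ)/def2-SVP, 23.1 kcal/mol at ωB97X-D/def2-SVP, 25.4 kcal/mol at ωB97X-D/def2-TZVP and 24.5 kcal/mol at ωB97M-V/def2-TZVP. Each entry can also be set against the level that produced the geometries. In electronic energy in the gas phase, the change from B3LYP-D3(BJ)/def2-SVP to ωB97X-D/def2-SVP//B3LYP-D3(BJ)/def2-SVP raises the barrier, counted from the reactant at its lowest located minimum, by 4.2 kcal/mol. Likewise, in electronic energy in the gas phase, the change from B3LYP-D3(BJ)/def2-SVP to ωB97X-D/def2-TZVP//B3LYP-D3(BJ)/def2-SVP raises the barrier, counted from the reactant at its lowest located minimum, by 6.5 kcal/mol.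

The last question concerns a continuum solvent, and the calculation has two models for each of two solvents. For the polar nitrile, going from the gas phase to a conductor-like polarizable continuum model of acetonitrile at B3LYP-D3(BJ)/def2-SVP, in electronic energy, moves the barrier, counted from the reactant at its lowest located minimum, by 0.4 kcal/mol, which counts as about the same, and going from the gas phase to the SMD (solvation model based on density) continuum model of acetonitrile at B3LYP-D3(BJ)/def2-SVP, in electronic energy, moves the barrier, counted from the reactant at its lowest located minimum, by 1.0 kcal/mol, which counts as about the same. For the aromatic hydrocarbon, going from the gas phase to a conductor-like polarizable continuum model of toluene at B3LYP-D3(BJ)/def2-SVP, in electronic energy, moves the barrier, counted from the reactant at its lowest located minimum, by 0.2 kcal/mol, which counts as about the same, and going from the gas phase to the SMD (solvation model based on density) continuum model of toluene at B3LYP-D3(BJ)/def2-SVP, in electronic energy, moves the barrier, counted from the reactant at its lowest located minimum, by 0.6 kcal/mol, which counts as about the same.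

What remains is where the step leads. The step shows a -40.9 kcal/mol reaction energy in electronic energy between the minima at the two ends of the path at B3LYP-D3(BJ)/def2-SVP in the gas phase. The path ends with a -43.2 kcal/mol reaction energy in electronic energy between the minima at the two ends of the path at ωB97M-V/def2-TZVP//B3LYP-D3(BJ)/def2-SVP in the gas phase.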